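`Cl[C:8]([CH:3]=[CH2:5])=[CH2:4].c1cc(C[CH:9]=[O:2])ccn1`

On one side stands a chain of four carbons with a chlorine on C8, an inner carbon next to the methylene end C4, while C3 links C8 to the other methylene end, C5. On the other side is an aldehyde: C9 is double-bonded to O2 and carries a methylene group tied to a pyridine ring. As drawn: `Cl[C:8]([CH:3]=[CH2:5])=[CH2:4].c1cc(C[CH:9]=[O:2])ccn1>>Cl[C:8]1=[CH:3][CH2:5][O:2][C@@H:9](Cc2ccncc2)[CH2:4]1`.

As drawn, from left to right, this step is a hetero-Diels-Alder reaction of a diene with a heterodienophile.

Two bonds form, C4-C9 and C5-O2. C9-O2 drops to a single bond. C4-C8 and C3-C5 each drop to a single bond, and C8-C3 rises to a double bond. The product is a six-membered ring with one oxygen in it and the chlorine on its double bond. The transition state on this path is endo, with a ring of six atoms.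

The forecaster expected a barrier above that of an all-carbon reaction because it judged the aldehyde's carbon-oxygen pi bond a poor partner. The forecaster reasoned that two pi bonds were traded for two sigma bonds, one of them a carbon-oxygen bond. The step should still run downhill, but the forecaster thought the strong carbonyl pi bond would make it less so than an all-carbon reaction.

Now for energies. Here the level is ωB97M-V/def2-TZVP//B3LYP-D3(BJ)/def2-SVP in the gas phase, energies are told in electronic energy and a barrier is measured from the separated molecules, save where something else is named. The calculation finds a barrier of 22.8 kcal/mol in electronic energy above the separated molecules at ωB97M-V/def2-TZVP//B3LYP-D3(BJ)/def2-SVP in the gas phase. The blind forecast of 27.0 kcal/mol for the barrier in electronic energy above the separated molecules at ωB97M-V/def2-TZVP//B3LYP-D3(BJ)/def2-SVP in the gas phase came out 4.2 kcal/mol too high.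

That is the bare electronic figure, and a chemist planning a reaction will meet other versions of the same saddle point. Zero-point energy is the vibrational energy a molecule keeps even at its lowest level, and the bare electronic energy leaves it out. With it included, the climb comes to a barrier of 24.9 kcal/mol in electronic energy with zero-point energy above the separated molecules at ωB97M-V/def2-TZVP//B3LYP-D3(BJ)/def2-SVP in the gas phase. For enthalpy the figure is a barrier of 23.9 kcal/mol in enthalpy above the separated molecules at ωB97M-V/def2-TZVP//B3LYP-D3(BJ)/def2-SVP in the gas phase. Free energy brings a barrier of 38.9 kcal/mol in free energy (harmonic, 1 atm) above the separated molecules at ωB97M-V/def2-TZVP//B3LYP-D3(BJ)/def2-SVP in the gas phase. A separate treatment of the low modes gives a barrier of 39.4 kcal/mol in free energy (low modes after Grimme, 1 atm) above the separated molecules at ωB97M-V/def2-TZVP//B3LYP-D3(BJ)/def2-SVP in the gas phase. Changing the standard state gives a barrier of 37.0 kcal/mol in free energy (harmonic, 1 M) above the separated molecules at ωB97M-V/def2-TZVP//B3LYP-D3(BJ)/def2-SVP in the gas phase. With both changes made, the figure is a barrier of 37.5 kcal/mol in free energy (low modes after Grimme, 1 M) above the separated molecules at ωB97M-V/def2-TZVP//B3LYP-D3(BJ)/def2-SVP in the gas phase.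

Next, keep the structures and change only the method. With the saddle point and the minima on both sides kept as optimised at B3LYP-D3(BJ)/def2-SVP, the barrier in electronic energy above the separated molecules in the gas phase comes to 16.3 kcal/mol at B3LYP-D3(BJ)/def2-SVP, 25.5 kcal/mol at B3LYP/6-31G(d), 21.4 kcal/mol at M06-2X/6-311+G(d,p), 19.3 kcal/mol at M06-2X/6-31G(d) and 22.8 kcal/mol at ωB97M-V/def2-TZVP. Each of the other methods can be held against the one that produced the geometries. Going from B3LYP-D3(BJ)/def2-SVP to B3LYP/6-31G(d)//B3LYP-D3(BJ)/def2-SVP, in electronic energy in the gas phase, raises the barrier, counted from the separated molecules, by 9.2 kcal/mol. Likewise, going from B3LYP-D3(BJ)/def2-SVP to M06-2X/6-31G(d)//B3LYP-D3(BJ)/def2-SVP, in electronic energy in the gas phase, raises the barrier, counted from the separated molecules, by 3.0 kcal/mol. In the same way, going from B3LYP-D3(BJ)/def2-SVP to M06-2X/6-311+G(d,p)//B3LYP-D3(BJ)/def2-SVP, in electronic energy in the gas phase, raises the barrier, counted from the separated molecules, by 5.1 kcal/mol.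

Last comes where the step leads. The path ends with a -25.6 kcal/mol reaction energy in electronic energy between the minima at the two ends of the path at ωB97M-V/def2-TZVP//B3LYP-D3(BJ)/def2-SVP in the gas phase. The geometry's own method has a -23.3 kcal/mol reaction energy in electronic energy between the minima at the two ends of the path at B3LYP-D3(BJ)/def2-SVP in the gas phase. The separate molecules give a -30.2 kcal/mol reaction energy in electronic energy between the separate, relaxed molecules of the two sides at ωB97M-V/def2-TZVP//B3LYP-D3(BJ)/def2-SVP in the gas phase. The blind forecast of -20.0 kcal/mol for the reaction energy in electronic energy between the separate, relaxed molecules of the two sides at ωB97M-V/def2-TZVP//B3LYP-D3(BJ)/def2-SVP in the gas phase came out 10.2 kcal/mol too high.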